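How far does the barrier of this step depend on the level of theory?

Begin with the ring of atoms in which the bonds change, and read it from the reaction as drawn: `Clc1ccc([CH:6]=[N+:1]=[N-:3])cc1.C[C:7]#[C:5]c1ncco1>>C[C:7]1=[C:5](c2ncco2)[N:3]=[N:1][C@@H:6]1c1ccc(Cl)cc1`. At the saddle point the reacting atoms form a ring of five atoms: C6, N1 and N3 from the diazo compound, C5 and C7 from the alkyne.

The step drawn here, read from left to right, is a 1,3-dipolar cycloaddition of a diazo compound to an alkyne.

C6 carries a hydrogen and the chlorophenyl ring. C7 carries the methyl group, and C5 carries the oxazole ring. The new bond C6-C7 joins the two carbons that carry these groups, and the new bond N3-C5 joins the end nitrogen to the alkyne carbon with the oxazole ring. C6-N1 drops to a single bond, and C7-C5 stands as a double bond in the product.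

The saddle point and the minima on both sides were optimised at B3LYP-D3(BJ)/def2-SVP, and each other level here is a single point on those geometries. How high is the barrier, how large is the reaction energy, and what does each level make of them?

Unless something else is named, barriers are counted from the complex of the two partners and given in electronic energy, in the gas phase, at B3LYP-D3(BJ)/def2-SVP. The step has a barrier that comes to 23.6 kcal/mol above the complex of the two partners, in electronic energy at B3LYP-D3(BJ)/def2-SVP in the gas phase. Its two ends are separated by a reaction energy of -40.3 kcal/mol between the minima at the two ends of the path, in electronic energy at B3LYP-D3(BJ)/def2-SVP in the gas phase.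

What comes out of B3LYP/def2-SVP, on the same basis set? On those geometries it yields a barrier that comes to 22.8 kcal/mol above the complex of the two partners, in electronic energy at B3LYP/def2-SVP//B3LYP-D3(BJ)/def2-SVP in the gas phase. For the two ends it yields a reaction energy of -41.0 kcal/mol between the minima at the two ends of the path, in electronic energy at B3LYP/def2-SVP//B3LYP-D3(BJ)/def2-SVP in the gas phase. In electronic energy in the gas phase, the change from B3LYP-D3(BJ)/def2-SVP to B3LYP/def2-SVP//B3LYP-D3(BJ)/def2-SVP moves the barrier, counted from the complex of the two partners, by 0.8 kcal/mol: the two values count as about the same.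

Next the basis set alone changes. What stands at B3LYP-D3(BJ)/def2-TZVP? Here the step has a barrier that comes to 23.1 kcal/mol above the complex of the two partners, in electronic energy at B3LYP-D3(BJ)/def2-TZVP//B3LYP-D3(BJ)/def2-SVP in the gas phase. The two ends show a reaction energy of -37.7 kcal/mol between the minima at the two ends of the path, in electronic energy at B3LYP-D3(BJ)/def2-TZVP//B3LYP-D3(BJ)/def2-SVP in the gas phase. In electronic energy in the gas phase, the change from B3LYP-D3(BJ)/def2-SVP to B3LYP-D3(BJ)/def2-TZVP//B3LYP-D3(BJ)/def2-SVP moves the barrier, counted from the complex of the two partners, by 0.5 kcal/mol: the two values count as about the same.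

Another functional comes in with M06-2X/6-31G(d), on a basis set of its own. On the same geometries it returns a barrier that comes to 23.5 kcal/mol above the complex of the two partners, in electronic energy at M06-2X/6-31G(d)//B3LYP-D3(BJ)/def2-SVP in the gas phase. Beside it stands a reaction energy of -48.0 kcal/mol between the minima at the two ends of the path, in electronic energy at M06-2X/6-31G(d)//B3LYP-D3(BJ)/def2-SVP in the gas phase. In electronic energy in the gas phase, the change from B3LYP-D3(BJ)/def2-SVP to M06-2X/6-31G(d)//B3LYP-D3(BJ)/def2-SVP moves the barrier, counted from the complex of the two partners, by 0.1 kcal/mol: the two values count as about the same.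

Keep that functional and take the basis set from the pair before: what does M06-2X/def2-TZVP yield? The step now has a barrier that comes to 25.4 kcal/mol above the complex of the two partners, in electronic energy at M06-2X/def2-TZVP//B3LYP-D3(BJ)/def2-SVP in the gas phase. The two ends show a reaction energy of -41.6 kcal/mol between the minima at the two ends of the path, in electronic energy at M06-2X/def2-TZVP//B3LYP-D3(BJ)/def2-SVP in the gas phase. In electronic energy in the gas phase, the change from B3LYP-D3(BJ)/def2-SVP to M06-2X/def2-TZVP//B3LYP-D3(BJ)/def2-SVP raises the barrier, counted from the complex of the two partners, by 1.8 kcal/mol.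

One functional remains, ωB97X-D/def2-TZVP, on that same basis set. On those geometries it returns a barrier that comes to 25.6 kcal/mol above the complex of the two partners, in electronic energy at ωB97X-D/def2-TZVP//B3LYP-D3(BJ)/def2-SVP in the gas phase. With it comes a reaction energy of -45.6 kcal/mol between the minima at the two ends of the path, in electronic energy at ωB97X-D/def2-TZVP//B3LYP-D3(BJ)/def2-SVP in the gas phase. In electronic energy in the gas phase, the change from B3LYP-D3(BJ)/def2-SVP to ωB97X-D/def2-TZVP//B3LYP-D3(BJ)/def2-SVP raises the barrier, counted from the complex of the two partners, by 2.0 kcal/mol.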